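`CC(C)(C)[CH:2]=[C:9]=O.COC=[C:5]=[O:3]`

Question: which bonds change when the two ketenes of this step combine, and how high is its barrier?

Answer: a tert-butyl group and one hydrogen sit on C2 of `CC(C)(C)[CH:2]=[C:9]=O`. C2 is doubly bonded to C9, the central ketene carbon, which carries its other double bond to an oxygen without a label. In `COC=[C:5]=[O:3]` the central ketene carbon is C5, doubly bonded to O3, and the carbon next to C5 bears one hydrogen and a methoxy group. The step as drawn is `CC(C)(C)[CH:2]=[C:9]=O.COC=[C:5]=[O:3]>>CO/C=[C:5]1\[C@@H:2](C(C)(C)C)[C:9](=O)[O:3]1`.

The step drawn here, read from left to right, is a [2+2] cycloaddition of two ketenes to a 4-alkylidene beta-lactone (the diketene type).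

The tert-butyl ketene brings its C2-C9 double bond to the step, and the methoxy ketene brings its C5-O3 double bond. Two bonds form, C2-C5 and C9-O3. The new bond C2-C5 joins the carbon bearing the tert-butyl group to the central carbon of the methoxy ketene. The new bond C9-O3 joins the central carbon of the tert-butyl ketene to the oxygen of the methoxy ketene. C2-C9 drops to a single bond, and C5-O3 drops to a single bond.

The product has a new four-membered ring of C2, C5, C9 and O3, with O3 as its ring oxygen. C2 is now a stereocentre bearing the tert-butyl group and its hydrogen, C9 is the carbonyl carbon of the lactone, and C5 bears an exocyclic double bond to the methoxy-bearing carbon.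

The geometries come from B3LYP-D3(BJ)/def2-SVP; the barriers, electronic energies in the gas phase, count from the separated molecules. From B3LYP/def2-SVP to B3LYP-D3(BJ)/def2-SVP this step's barrier goes from 18.2 kcal/mol to 10.6 kcal/mol: by -7.6 kcal/mol. Among the 266 steps of its class computed alike the median move is -6.1 kcal/mol; between -7.6 kcal/mol and -4.8 kcal/mol lie eight of ten: this step lies at the lower edge of that span. In eight of ten or more of these steps the class's median, added to the barrier at B3LYP/def2-SVP, gave the barrier at B3LYP-D3(BJ)/def2-SVP to within 1.5 kcal/mol: on a next step of the class computed alike allow for that much. This step's own sum, 12.1 kcal/mol, misses its barrier at B3LYP-D3(BJ)/def2-SVP by 1.5 kcal/mol: within the allowance.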